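`CC/[CH:4]=[CH:3]\[O:1][CH2:7][C:9]#[CH:8]`

The alkene carbon C4 carries an ethyl group and one hydrogen; its partner C3 carries one hydrogen and the ether oxygen O1. O1 is also bonded to the methylene carbon C7, and C7 stands on the alkyne carbon C9, whose triple bond runs to the terminal carbon C8, which holds one hydrogen. The step as drawn is `CC/[CH:4]=[CH:3]\[O:1][CH2:7][C:9]#[CH:8]>>CC[C@H:4]([CH:8]=[C:9]=[CH2:7])[CH:3]=[O:1]`. As drawn, from left to right, this step is a propargyl Claisen-type [3,3]-sigmatropic rearrangement to an allene. Read along the chain, the atoms run C4, C3, O1, C7, C9, C8, so the two ends of this chain are the atoms that meet: C4-C8 is the new bond, and O1-C7 breaks. The drawn bonds between them shift as well. C3-O1 rises to a double bond, and C3 is then the carbon of an aldehyde group. C4-C3 drops to a single bond. C7-C9 rises to a double bond, and C9-C8, triple in the reactant, is double in the product. C7, C9 and C8 then make up an allene, with C7 as its methylene end and C9 at its centre. The ethyl group stays on C4, and in the product C4 bears four different groups: ethyl, hydrogen, C3 and C8. At the transition state the six atoms of the chain form a ring.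

What the drawing leaves open is the energy of this reorganisation and the position of its transition state. Energies are given in electronic energy at B3LYP-D3(BJ)/def2-SVP in the gas phase, unless something else is named, and a barrier is counted from the minimum at the reactant end of the path. Charges are IAO charges and bond orders are Wiberg bond orders in the IAO basis. The bonds to watch along the path are C4-C8 and O1-C7: 24% into the stretch of the path in which the bonds change, the electronic energy at B3LYP-D3(BJ)/def2-SVP in the gas phase stands at 23.0 kcal/mol above the minimum at the reactant end of the path; C4-C8 is 2.37 Å long (bond order 0.15), O1-C7 is 1.59 Å long (0.76). Where does the transition state lie? The transition state comes at 40% of the stretch of the path in which the bonds change. How high does it stand? The computed climb comes out as a 26.8 kcal/mol barrier in electronic energy above the minimum at the reactant end of the path at B3LYP-D3(BJ)/def2-SVP in the gas phase, beside a 31.2 kcal/mol barrier in electronic energy above the minimum at the reactant end of the path at ωB97M-V/def2-TZVP//B3LYP-D3(BJ)/def2-SVP in the gas phase. How far have the forming and breaking bonds changed there? The two forming and breaking bonds have made 38% of their change in bond order at the transition state, on average: by that measure (under 40% early, over 60% late) it is early; where it lies on the way, in per cent of the stretch, is another measure. The path runs in one stage. Then C4-C8 and O1-C7 come back into view: 74% into the stretch of the path in which the bonds change, the electronic energy at B3LYP-D3(BJ)/def2-SVP in the gas phase stands at 9.3 kcal/mol above the minimum at the reactant end of the path; C4-C8 is 1.82 Å long (bond order 0.76), O1-C7 is 2.14 Å long (0.13). The point at 74% of that stretch is not the path's end: its energy stands 33.8 kcal/mol above the minimum at the product end of the path. The step has a reaction energy in electronic energy between the minima at the two ends of the path at B3LYP-D3(BJ)/def2-SVP in the gas phase that comes to -24.5 kcal/mol.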